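Five atoms make up the ring in which the bonds change, and they can be read off the step as drawn: `C=C/[CH:5]=[N+:2](/C)[O-:4].C/[N:1]=[CH:8]/CC(F)(F)F>>C=C[C@@H:5]1[N:2](C)[O:4][N:1](C)[C@H:8]1CC(F)(F)F`. C5, N2 and O4 belong to one molecule, N1 and C8 to the other, and each nitrogen carries a methyl group. C5 also bears a vinyl group, and C8 bears a methylene group that leads on to the trifluoromethyl group; both substituents stay on the new ring. Two bonds form, C5-C8 and O4-N1. C5-N2 drops to a single bond, and so does C8-N1. The formal charges on N2 and O4 are gone on the right, where the five atoms stand in one closed ring. The saddle point treated here is the exo one.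

As drawn, from left to right, this step is a 1,3-dipolar cycloaddition of a nitrone to an imine. This way round is one of two ways in which these two partners could add; calculation alone does not settle which way such partners take in an experiment.

How high is the barrier of this saddle point? And what becomes of that number when the kind of energy, the level or the medium is another one?

The setting, unless another is named: electronic energy, ωB97M-V/def2-TZVP//B3LYP-D3(BJ)/def2-SVP, the gas phase, with a barrier measured from the separated molecules. For this saddle point the calculation arrives at a barrier that comes to 27.3 kcal/mol in electronic energy above the separated molecules at ωB97M-V/def2-TZVP//B3LYP-D3(BJ)/def2-SVP in the gas phase.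

The kinds of energy come one by one. With the zero-point term, the saddle point carries a barrier that comes to 28.6 kcal/mol in electronic energy with zero-point energy above the separated molecules at ωB97M-V/def2-TZVP//B3LYP-D3(BJ)/def2-SVP in the gas phase. Enthalpy is the next kind, with a barrier that comes to 28.0 kcal/mol in enthalpy above the separated molecules at ωB97M-V/def2-TZVP//B3LYP-D3(BJ)/def2-SVP in the gas phase. Free energy comes as a barrier that comes to 41.9 kcal/mol in free energy (harmonic, 1 atm) above the separated molecules at ωB97M-V/def2-TZVP//B3LYP-D3(BJ)/def2-SVP in the gas phase. The low modes can be treated in another way, which brings a barrier that comes to 42.7 kcal/mol in free energy (low modes after Grimme, 1 atm) above the separated molecules at ωB97M-V/def2-TZVP//B3LYP-D3(BJ)/def2-SVP in the gas phase.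

The standard state of a dissolved species is the fixed reference concentration at which its free energy is quoted. On that footing the harmonic treatment has a barrier that comes to 40.0 kcal/mol in free energy (harmonic, 1 M) above the separated molecules at ωB97M-V/def2-TZVP//B3LYP-D3(BJ)/def2-SVP in the gas phase. With the treatment of the low modes as well, the calculation has a barrier that comes to 40.8 kcal/mol in free energy (low modes after Grimme, 1 M) above the separated molecules at ωB97M-V/def2-TZVP//B3LYP-D3(BJ)/def2-SVP in the gas phase.

What happens to the electronic barrier when the structures stay and the method is exchanged? With the saddle point and the minima on both sides kept as optimised at B3LYP-D3(BJ)/def2-SVP, the barrier in electronic energy above the separated molecules in the gas phase comes to 22.9 kcal/mol at B3LYP-D3(BJ)/def2-SVP, 31.4 kcal/mol at B3LYP/6-31G(d), 27.3 kcal/mol at M06-2X/6-311+G(d,p), 26.8 kcal/mol at ωB97X-D/6-311+G(d,p) and 27.3 kcal/mol at ωB97M-V/def2-TZVP.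

What remains is the continuum medium around the molecules. The barrier, counted from the separated molecules, rises by 1.6 kcal/mol on the way from the gas phase into the SMD (solvation model based on density) continuum model of acetonitrile, at B3LYP-D3(BJ)/def2-SVP, in electronic energy. For the other medium, the barrier, counted from the separated molecules, rises by 1.6 kcal/mol on the way from the gas phase into the SMD (solvation model based on density) continuum model of toluene, at B3LYP-D3(BJ)/def2-SVP, in electronic energy.

The path ends at the closed ring, `C=C[C@H]1[C@H](CC(F)(F)F)N(C)ON1C`. The step has a 19.9 kcal/mol reaction energy in electronic energy between the minima at the two ends of the path at B3LYP-D3(BJ)/def2-SVP in the gas phase. The path shows an 11.7 kcal/mol reaction energy in electronic energy between the minima at the two ends of the path at ωB97M-V/def2-TZVP//B3LYP-D3(BJ)/def2-SVP in the gas phase.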